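What has to be made and what has to be broken in `C[Si](C)(C)O[C:8]#[C:4][CH2:2][O:5][CH:6]=[CH2:3]>>C[Si](C)(C)O[C:8]([CH2:3][CH:6]=[O:5])=[C:4]=[CH2:2]`, and what stands on each side?

C3-C8 has to be made, and O5-C2 has to be broken. The step drawn here, read from left to right, is a propargyl Claisen-type [3,3]-sigmatropic rearrangement to an allene.

On the left stands one open chain, and the reacting atoms run along it in the order C8, C4, C2, O5, C6, C3. C8 and C4 share a carbon-carbon triple bond. C8 also carries the oxygen of a trimethylsilyloxy group, and the reactant is a silyl ynol ether. C2 is a methylene group between C4 and O5. O5 is an ether oxygen that links C2 to a vinyl group, in which C6 has one hydrogen and C3, the terminal methylene, has two.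

On the right stands a molecule that is both an allene and an aldehyde. C2-C4 rises to a double bond and C4-C8 drops to a double bond, and C2, C4 and C8 are the three allene carbons, with C2 as the terminal methylene. C6-O5 rises to a double bond and C3-C6 drops to a single bond. C6 is the aldehyde carbon and keeps its one hydrogen. C3 is a methylene group between C6 and C8, and C8 bears that group and the silyloxy oxygen.

By reaction energy is meant the difference between the reactant and the product, each at its lowest located minimum; one set of geometries, optimised at B3LYP-D3(BJ)/def2-SVP, serves both levels; the energies are electronic, in the gas phase. This step's reaction energy reads -20.0 kcal/mol at M06-2X/def2-TZVP and -24.2 kcal/mol at ωB97M-V/def2-TZVP: the reaction energy shifts by -4.2 kcal/mol. Over 197 counted steps of this class, shifts run from -3.8 kcal/mol to -2.7 kcal/mol in eight cases of ten, with a median of -3.1 kcal/mol; this step is among those counted and lies under that span. On a further step of the class, take 3.1 kcal/mol off its reaction energy at M06-2X/def2-TZVP to estimate the one at ωB97M-V/def2-TZVP, with a margin of 0.7 kcal/mol, that span's farthest reach from its median; what the margin covers is the shift's spread among the counted steps, not the error of either level. For this step the rule yields -20.0 kcal/mol less 3.1 kcal/mol, that is -23.1 kcal/mol; the value computed at ωB97M-V/def2-TZVP is -24.2 kcal/mol; the difference, 1.1 kcal/mol, is outside the margin.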